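What barrier does the calculation give for this step, where does it stand among the steps of its class, and what does that say for a next step of the class?

The groups at the reacting atoms can be read off the labelled reaction: `N#CC[N:5]=[N+:1]=[N-:6].Br[C:8]#[CH:2]>>N#CC[n:5]1[n:1][n:6][cH:2][c:8]1Br`.

As drawn, from left to right, this step is a 1,3-dipolar cycloaddition of an azide to an alkyne.

In the azide `N#CC[N:5]=[N+:1]=[N-:6]` the nitrogen chain runs N5, N1, N6. N5 carries a methylene group, and that methylene group carries a cyano group. N1 is the central nitrogen and has the formal positive charge. N6 is the terminal nitrogen, has the formal negative charge and carries no substituent. In the alkyne `[CH:2]#[C:8]Br` the triple bond joins C8, which carries a bromine atom, to C2, which carries a hydrogen atom.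

Two bonds form, N5-C8 and N6-C2. The substituted nitrogen N5 thus joins the bromine-bearing carbon C8, and the terminal nitrogen N6 joins the hydrogen-bearing carbon C2. No bond breaks, and no atom leaves either molecule. N5-N1 and N1-N6, both drawn double in the azide, and C8-C2, drawn triple in the alkyne, all remain as bonds between the same atoms. No bond of the cyano group or of the methylene group changes. At the saddle point the reacting atoms N5, N1, N6, C2 and C8 form a ring of five atoms.

The product `N#CC[n:5]1[n:1][n:6][cH:2][c:8]1Br` has a new five-membered ring of three nitrogens and two carbons, closed by the two new bonds. In it N5 bears the side chain with the cyano group, C8 bears the bromine and C2 the hydrogen, and the formal charges of the azide are gone.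

Counted from the separated molecules: electronic energies, gas phase, geometries from B3LYP-D3(BJ)/def2-SVP throughout.

At M06-2X/def2-TZVP this step's barrier is 21.5 kcal/mol, at ωB97M-V/def2-TZVP 18.9 kcal/mol: a move by -2.6 kcal/mol.

Its class, 125 steps computed alike, has a median of -2.7 kcal/mol for that change, with eight of ten from -3.2 kcal/mol to -2.3 kcal/mol: this step lies inside that span.

Add the class's median to a barrier at M06-2X/def2-TZVP: in eight of ten or more of these steps the sum lay within 0.5 kcal/mol of the barrier at ωB97M-V/def2-TZVP; on a next step of the class allow for as much.

On this step itself 21.5 kcal/mol with the median added gives 18.8 kcal/mol, 0.1 kcal/mol from the 18.9 kcal/mol at ωB97M-V/def2-TZVP: within that allowance.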